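`c1ccc(C[NH2+:9][BH3-:1])cc1.O=[C:5]=[O:8]`

The nitrogen N9 of the amine carries a benzyl group, two hydrogens, one of them named H9, and the boron B1. The boron in turn carries three hydrogens, one of them named H1. As drawn, N9 bears a formal positive charge and B1 a formal negative charge. The partner is carbon dioxide, with C5 at its centre between two oxygens, one of them O8. The reaction as drawn is `c1ccc(C[NH2+:9][BH3-:1])cc1.O=[C:5]=[O:8]>>c1ccc(C[NH:9][BH2:1])cc1.O=[CH:5][OH:8]`. The step drawn here, read from left to right, is a transfer of two hydrogens from an amine borane to carbon dioxide.

Two bonds break, H9-N9 and B1-H1, and two bonds form, H9-O8 and H1-C5. H9 passes from nitrogen to oxygen, and H1 passes from boron to carbon. C5-O8 drops to a single bond. The products carry no formal charges. The benzyl group stays on N9 throughout, and one hydrogen remains on N9 and two on B1.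

The saddle point and the minima on both sides were optimised at B3LYP-D3(BJ)/def2-SVP. Two questions are open. How high is the barrier at each level of theory, and which sign does the reaction energy take at each? For the numbers that come next, the level is B3LYP-D3(BJ)/def2-SVP in the gas phase and the energies are given in electronic energy, unless something else is named; a barrier is counted from the separated molecules. The step has a barrier in electronic energy above the separated molecules at B3LYP-D3(BJ)/def2-SVP in the gas phase that comes to 15.0 kcal/mol. Beside it stands a reaction energy of 0.1 kcal/mol in electronic energy between the separate, relaxed molecules of the two sides at B3LYP-D3(BJ)/def2-SVP in the gas phase.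

The other two levels are single points on these same geometries. The first of them keeps the basis set of the geometry's own level. Here the calculation yields a barrier in electronic energy above the separated molecules at B3LYP/def2-SVP//B3LYP-D3(BJ)/def2-SVP in the gas phase that comes to 19.2 kcal/mol. The two sides are separated by a reaction energy of -0.8 kcal/mol in electronic energy between the separate, relaxed molecules of the two sides at B3LYP/def2-SVP//B3LYP-D3(BJ)/def2-SVP in the gas phase. Set against the geometry's own level, going from B3LYP-D3(BJ)/def2-SVP to B3LYP/def2-SVP//B3LYP-D3(BJ)/def2-SVP, in electronic energy in the gas phase, raises the barrier, counted from the separated molecules, by 4.2 kcal/mol.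

The second single point differs from the geometry's own level in both functional and basis set. For this step it returns a barrier in electronic energy above the separated molecules at M06-2X/def2-TZVP//B3LYP-D3(BJ)/def2-SVP in the gas phase that comes to 20.6 kcal/mol. The two sides are then separated by a reaction energy of -1.3 kcal/mol in electronic energy between the separate, relaxed molecules of the two sides at M06-2X/def2-TZVP//B3LYP-D3(BJ)/def2-SVP in the gas phase. Set against the geometry's own level once more, going from B3LYP-D3(BJ)/def2-SVP to M06-2X/def2-TZVP//B3LYP-D3(BJ)/def2-SVP, in electronic energy in the gas phase, raises the barrier, counted from the separated molecules, by 5.6 kcal/mol.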